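`COC(OC)[C:1]1=[CH:2][C:5](=[O:10])[C:9](=[O:8])[O:3]1`

O3-C9 and C9-C5 are the two bonds that have to break in `COC(OC)[C:1]1=[CH:2][C:5](=[O:10])[C:9](=[O:8])[O:3]1>>COC(OC)[C:1]([CH:2]=[C:5]=[O:10])=[O:3].[C-:9]#[O+:8]`, and no new bond forms anywhere. Both of them end on C9, and that fixes what leaves. The reactant is a five-membered ring of C1, C2, C5, C9 and O3. C1 carries the dimethoxymethyl group and is joined by a double bond to C2, the one ring carbon with a hydrogen. C5 is a ketone carbon bearing O10. C9 is a carbonyl carbon bearing O8, and it is bonded to both C5 and the ring oxygen O3. Once its two ring bonds are broken, C9 keeps O8 and nothing else, so these two atoms leave as carbon monoxide, `[C-:9]#[O+:8]`, and C9-O8 rises to a triple bond. The rest of the ring opens into the chain `COC(OC)C(=O)C=C=O`.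

The remaining atoms still have to reach their full valences. O3 has lost its partner C9 and keeps C1 as its one neighbour, so O3-C1 rises to a double bond. C1 now needs a bond order of one toward C2, and C2-C1 drops to a single bond. C2 then has a valence free toward C5, which has lost C9, and C5-C2 rises to a double bond. C5-O10 is drawn double on both sides, so C5 ends with two double bonds, the ketene unit of the product, while C1 becomes a ketone carbon bearing O3. The hydrogen on C2 and the dimethoxymethyl group on C1 stay where they are, and every atom of the reactant reappears in the two products. How high is the saddle point between this ring and these two fragments?

Energies are electronic, at B3LYP-D3(BJ)/def2-SVP; the barrier is counted from the minimum at the reactant end of the path; each number in a solvent rests on single points at the gas-phase geometries and is set against the gas phase; 0.5 kcal/mol or less counts as about the same. The calculation finds a barrier of 25.7 kcal/mol in the gas phase. In the conductor-like model acetonitrile raises the barrier by 3.0 kcal/mol and toluene raises it by 1.6 kcal/mol. In SMD acetonitrile raises the barrier by 4.3 kcal/mol and toluene raises it by 2.7 kcal/mol. Between the conductor-like model and SMD the barrier differs most for acetonitrile: by 1.3 kcal/mol, SMD's being the higher. Charges are IAO charges. The labelled atoms are the ring atoms C1, C2, C5, C9 and O3 and the carbonyl oxygens O8 and O10; at them O3-C9 and C9-C5 break, O3-C1 and C5-C2 rise to double bonds, C2-C1 drops to a single bond, C9-O8 rises to a triple bond, and C5-O10 is drawn double on both sides. At the transition state the labelled atoms bear about as much charge, signs aside, as at the reactant end of the path. Take 100 steps computed alike whose labelled atoms bear about as much charge, signs aside, at the transition state: acetonitrile in the conductor-like model lowers the barrier in 47 of them, leaves it about the same in 35 and raises it in 18; this step is among the 18 with the higher barrier; in SMD acetonitrile raises this step's barrier.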